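Which bonds have to be made and broken, by their atom labels, in `Clc1ccccc1[C:5]([CH:9]=[C:10]=[O:1])=[O:4].C[C:2](C(F)(F)F)=[O:3]>>C[C@@:2]1(C(F)(F)F)[O:4][C:5](c2ccccc2Cl)=[CH:9][C:10](=[O:1])[O:3]1`, and what sits at the reacting atoms?

As drawn, from left to right, this step is a [4+2] cycloaddition of an alpha-oxoketene with a carbonyl compound to a 1,3-dioxin-4-one.

Two bonds have to be made: O4-C2 and C10-O3. The drawing has no bond that breaks outright; the other changes are changes of bond order.

Two molecules stand on the left. In `[O:1]=[C:10]=[CH:9][C:5](=[O:4])c1ccccc1Cl`, the carbonyl carbon C5 carries the ortho-chlorophenyl group and a double bond to O4. C5 is joined to C9, which bears one hydrogen. C9 is doubly bonded to the ketene carbon C10, and C10 is doubly bonded to O1. The ketone `C[C:2](=[O:3])C(F)(F)F` has C2 as its carbonyl carbon, with a methyl group, a trifluoromethyl group and a double bond to O3.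

One molecule stands on the right: `C[C@:2]1(C(F)(F)F)[O:3][C:10](=[O:1])[CH:9]=[C:5](c2ccccc2Cl)[O:4]1`, a six-membered ring that holds two oxygen atoms and one carbon-carbon double bond. The ring runs C2, O4, C5, C9, C10, O3 and back to C2. C2-O3 drops to a single bond, as does O4-C5. C9-C10 drops to a single bond, and C5-C9 rises to a double bond.

C2 now carries the ring oxygens O3 and O4 beside its methyl and trifluoromethyl groups, and it is a stereocentre with one configuration drawn. C5 bears the ortho-chlorophenyl group on the ring double bond. C10 carries O1 as a carbonyl oxygen outside the ring, and O3, C10 and O1 make up a cyclic ester.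

By reaction energy is meant the difference between the separate, relaxed molecules of the two sides; the comparison is of electronic energies in the gas phase; only the level of the energy changes: the geometries are those of B3LYP-D3(BJ)/def2-SVP.

From B3LYP/def2-SVP to B3LYP-D3(BJ)/def2-SVP this step's reaction energy goes from -26.4 kcal/mol to -33.6 kcal/mol: a shift of -7.2 kcal/mol.

Over 473 counted steps of this class, the median shift is -6.1 kcal/mol, with eight of ten between -7.6 kcal/mol and -4.3 kcal/mol; among those counted, this step lies inside that span.

Given a further step of the class, take 6.1 kcal/mol off its reaction energy at B3LYP/def2-SVP to estimate the one at B3LYP-D3(BJ)/def2-SVP; the margin is 1.8 kcal/mol (how far the span above reaches from its median); such a margin covers the move from one level to the other and says nothing of the error left at the second.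

This step by the rule: -26.4 kcal/mol less 6.1 kcal/mol comes to -32.5 kcal/mol; at B3LYP-D3(BJ)/def2-SVP the calculation gives -33.6 kcal/mol; the difference, 1.1 kcal/mol, is inside the margin.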